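In `O=[C:8]([N:6]=[N+:4]=[N-:5])[C:3]1(c2ccccc2F)CC1>>[N:5]#[N:4].O=[C:8]=[N:6][C:3]1(c2ccccc2F)CC1`, C3-N6 has to be made, and C3-C8 and N6-N4 have to be broken. As drawn, from left to right, this step is a Curtius rearrangement. The reactant is an acyl azide. Its carbonyl carbon C8 carries a doubly bonded oxygen atom, the azide chain through N6, and the ring carbon C3. The chain runs from N6 through N4 to N5, with a formal positive charge on N4 and a formal negative charge on N5. C3 belongs to a cyclopropane ring, whose other two members are methylene carbons. C3 also bears a benzene ring, and a fluorine atom sits on the ring carbon next to the one bonded to C3. The product side consists of two separate molecules. One is dinitrogen, built from N4 and N5 alone, neutral, with N4-N5 drawn as a triple bond, whereas the azide chain shows it as a double bond. The other is an isocyanate, in which N6 stands between C3 and C8. C8-N6 is drawn single in the reactant and double in the isocyanate. The neighbours of the reacting atoms differ between the two sides. C3 has four single bonds on each side: three to the carbons of the two rings, and the fourth to C8 in the reactant and to N6 in the isocyanate. N6 has C8 and N4 as neighbours in the reactant, and C8 and C3 in the isocyanate. C8 has three neighbours in the reactant and two in the isocyanate, N6 and the oxygen atom, each joined to it by a double bond. A reaction energy is the difference between the separate, relaxed molecules of the two sides; electronic energies in the gas phase are used throughout; one set of geometries, optimised at B3LYP-D3(BJ)/def2-SVP, serves both levels. The reaction energy of this step is -43.9 kcal/mol at B3LYP/def2-SVP, -40.4 kcal/mol at B3LYP-D3(BJ)/def2-SVP; that is a shift of +3.5 kcal/mol. For this class (224 counted steps), the median shift is +3.2 kcal/mol, with eight of ten between +2.4 kcal/mol and +3.8 kcal/mol; among those counted, this step lies inside that span. On a further step of the class, add 3.2 kcal/mol to its reaction energy at B3LYP/def2-SVP to estimate the one at B3LYP-D3(BJ)/def2-SVP, allowing 0.8 kcal/mol, as far as that span reaches from the median; it is the shift's spread that the margin measures: how near either level comes to the true value is another matter. On this step: -43.9 kcal/mol plus 3.2 kcal/mol gives -40.7 kcal/mol, where B3LYP-D3(BJ)/def2-SVP gives -40.4 kcal/mol; 0.3 kcal/mol apart, inside the margin. With the geometries unchanged, a better level, ωB97M-V/def2-TZVP, gives this step a reaction energy of -49.5 kcal/mol.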